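`COC(=O)O[C:3](/[CH:9]=[N:7]/C)=[N+:8]=[N-:2]`

Which bonds have to be made and broken among N7, N2, C3, C9 and N8 in `COC(=O)O[C:3](/[CH:9]=[N:7]/C)=[N+:8]=[N-:2]>>COC(=O)O[c:3]1[cH:9][n:7](C)[n:2][n:8]1`? As drawn, from left to right, this step is a ring closure of an alpha-diazoimine to a 1,2,3-triazole.

Start with the reactant, `C/[N:7]=[CH:9]/[C:3](=[N+:8]=[N-:2])OC(=O)OC`. What sits on C3? It carries the oxygen of a methyl carbonate group, the doubly bound N8 and C9. N8 has the formal positive charge, and the terminal N2 has the formal negative charge. C9 bears one hydrogen and is doubly bound to N7, and N7 bears a methyl group. Which new bond do you need? Just one: N7-N2 forms, between the imine nitrogen and the end of the diazo group. Does any bond break outright? None does, as drawn. What happens along the chain between those two ends? C9-C3 gains double-bond character, and N7-C9 and C3-N8 each drop to a single bond. Now look at the product, `COC(=O)O[c:3]1[cH:9][n:7](C)[n:2][n:8]1`. It has a ring of five atoms, C3, C9, N7, N2 and N8, and it carries no formal charges.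

The structures are the gas-phase ones throughout, and a solvent model is laid on them in single-point calculations; all barriers rest on electronic energies from B3LYP-D3(BJ)/def2-SVP; each barrier stands above the reactant at its lowest located minimum. This step's barrier stands at 6.1 kcal/mol in a conductor-like polarizable continuum model of acetonitrile and at 5.4 kcal/mol in the SMD (solvation model based on density) continuum model of acetonitrile: a change of -0.7 kcal/mol. Among the steps counted for the class, 92 in all, the median of the shifts is -0.6 kcal/mol, and -0.7 kcal/mol to -0.4 kcal/mol is the span of eight in ten; this step, itself counted, lies at the lower edge of that span. With a further step of the class in view, the barrier in the conductor-like model of acetonitrile less 0.6 kcal/mol serves as the estimate of the one in the SMD model of acetonitrile; that estimate has a margin of 0.2 kcal/mol, the span's greatest distance from the median; the margin takes up the spread of the shift: how near a continuum model comes to a real solvent is another matter. With this step's own numbers the rule reads 6.1 kcal/mol less 0.6 kcal/mol, or 5.5 kcal/mol; the barrier computed in the SMD model of acetonitrile is 5.4 kcal/mol; the two lie 0.1 kcal/mol apart, inside the margin; with nothing taken off the gap would be 0.7 kcal/mol.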